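The forecaster had the drawing and the bonds that change in front of it, and no number from the calculation. The drawing is `O=[C:3]1[O:1][C@@H:11]2[CH:7]=[CH:8][C@@:9]1(Cl)[C:10](c1ccccn1)=[CH:2]2>>O=[C:3]=[O:1].Cl[c:9]1[cH:8][cH:7][cH:11][cH:2][c:10]1-c1ccccn1`. As drawn, from left to right, this step is a retro-Diels-Alder loss of carbon dioxide from the bicyclic adduct of a 2-pyrone and an alkyne.

On the left stands a six-membered carbon ring spanned by a lactone bridge. The bridge runs from C9 through the carbonyl carbon C3 and O1 to C11. C9 carries the chlorine and C10 carries the pyridine ring, while double bonds link C7 to C8 and C10 to C2. Two bonds break as drawn, C9-C3 and C11-O1. The bridge leaves as carbon dioxide, and the carbon ring remains as a chlorinated benzene ring with the pyridine ring on it.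

From this the forecaster reasoned that the new benzene ring and the stability of carbon dioxide should make the step strongly downhill. The forecaster judged that the pyridine ring on C10 would ease the transition state a little. The forecaster thought that this kind of extrusion would need only gentle heating, and it guessed a figure for the barrier on that ground. The forecaster reasoned that both breaking bonds would have to stretch appreciably before the ring electrons could spread out. It expected C9-C3 to end a little longer than C11-O1 at the transition state, since C9-C3 would start longer. The forecaster concluded that the strong pull downhill and the stretching required would balance, and that the transition state would be central.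

In the calculation, the path runs in one stage. Energies come next: barriers are counted from the minimum at the reactant end of the path; unless something else is named they are given in electronic energy, in the gas phase, at ωB97M-V/def2-TZVP//B3LYP-D3(BJ)/def2-SVP. Over the whole step the calculation has a -51.5 kcal/mol reaction energy in electronic energy between the minima at the two ends of the path at ωB97M-V/def2-TZVP//B3LYP-D3(BJ)/def2-SVP in the gas phase. The climb to the transition state comes out as a 17.3 kcal/mol barrier in electronic energy above the minimum at the reactant end of the path at ωB97M-V/def2-TZVP//B3LYP-D3(BJ)/def2-SVP in the gas phase. The blind forecast of 26.0 kcal/mol for the barrier in electronic energy above the minimum at the reactant end of the path at ωB97M-V/def2-TZVP//B3LYP-D3(BJ)/def2-SVP in the gas phase lies 8.7 kcal/mol over the calculated value.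

Next come the two bonds of the bridge. The optimised structures give C9-C3 measuring 1.57 Å at the reactant end of the path and then C9-C3 measuring 1.78 Å at the transition state. The forecast of 2.22 Å for C9-C3 is 0.44 Å longer than the calculated value. For the carbon-oxygen bond the path gives C11-O1 measuring 1.47 Å at the reactant end of the path and then C11-O1 measuring 1.89 Å at the transition state. The forecast of 2.10 Å for C11-O1 is 0.21 Å longer than the calculated value. The guess that C9-C3 would be a little longer than C11-O1 at the transition state does not hold: it is the shorter bond.

How far have the bonds come at that point? By bond order is meant the Wiberg bond order in the IAO basis, by charge the IAO charge, at B3LYP-D3(BJ)/def2-SVP. On the ring carbons, the calculation sets a bond order of 1.73 for C8-C7 at the transition state beside a bond order of 1.64 for C10-C2. In the departing bridge it has a bond order of 1.40 for O1-C3. The charges on that oxygen stand side by side as O1 with a charge of -0.33 e at the reactant end of the path and O1 with a charge of -0.39 e at the transition state. For the breaking pair, the bond order of C9-C3 at the transition state, 0.62, is larger than that of C11-O1, 0.47. C9-C3 stands at 29% of its change in bond order at the transition state, and C11-O1 stands at 47% of its change in bond order. At the transition state, C9-C3 is less advanced than C11-O1. On average the two breaking bonds stand at 38% of their change in bond order at the transition state. The blind forecast that the transition state would be central does not hold: the transition state is early.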